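Student: What happens to this substituted sulfur ring in the step drawn, bond by bond?

Tutor: In `C[C:6]1(C)[S:3][CH:5]=[CH:9][CH:8]=[C:4]1c1ccc([N+](=O)[O-])cc1>>C[C:6](C)=[C:4](c1ccc([N+](=O)[O-])cc1)/[CH:8]=[CH:9]\[CH:5]=[S:3]`, two methyl groups sit on C6, and next to it C4 carries a phenyl ring with a nitro group para to its point of attachment. S3 carries no substituent, and C5, the other ring carbon bonded to it, carries one hydrogen. The step drawn here, read from left to right, is a six-electron ring opening of a 2H-thiopyran, in which the bond from sulfur to the saturated ring carbon breaks, to an open-chain thiocarbonyl compound with a cis middle double bond. The molecule on the left holds a ring of six atoms, one sulfur and five carbons. Its two double bonds, C4-C8 and C5-C9, are linked through the single bond C8-C9. The molecule on the right has the same atoms, and the sulfur ring is gone: its atoms now run in one open line from C6 through C4, C8, C9 and C5 to S3, with double and single bonds alternating along that line. S3-C6 breaks, and no pair of atoms unbonded on the left is bonded on the right. S3-C5 rises to a double bond, which makes S3 the end atom of the chain. C6-C4 rises to a double bond as well. C8-C9 rises to a double bond, with C4 and C5 drawn cis across it. C4-C8 drops to a single bond, and C9-C5 drops to a single bond.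

Each reaction energy is the difference between the reactant and the product, each at its lowest located minimum: what the product side has, less what the reactant side has; the geometries, the harmonic frequencies and the energies all come from one level, B3LYP-D3(BJ)/def2-SVP in the gas phase; in this class one molecule becomes another. For this step the calculation gives a reaction energy of 15.5 kcal/mol in electronic energy and of 14.5 kcal/mol with zero-point energy: its correction is -1.0 kcal/mol. Every vibration keeps some energy even at absolute zero, its zero-point energy; the number of molecules stays the same, so no free motion is traded for vibration: the correction comes from vibrations that have grown stiffer or softer. Taking every class together, over 14,077 computed steps in which one molecule becomes another, none larger than 26 non-hydrogen atoms, the median correction is 0.0 kcal/mol, four in five from -0.9 kcal/mol to +1.8 kcal/mol; so a step of no known class is estimated by its electronic reaction energy unchanged, with 1.8 kcal/mol as the margin. Among 290 counted steps of this class the median correction is -1.0 kcal/mol; -1.2 kcal/mol to -0.8 kcal/mol holds four in five; this step's own correction lies inside that range. The finer rule puts the reaction energy with zero-point energy of a further step of the class at its electronic reaction energy less 1.0 kcal/mol, margin 0.2 kcal/mol, as far as that range reaches from the median; a margin here is on the correction alone, not on the reaction energy's own accuracy. Here the rule by the count of molecules leaves 15.5 kcal/mol as it stands, and the calculation gives 14.5 kcal/mol: a gap of 1.0 kcal/mol, inside that rule's margin of 1.8 kcal/mol. With the class's median, 15.5 kcal/mol less 1.0 kcal/mol, the estimate for this step, 14.5 kcal/mol, meets the computed value to the tenth; the nearer estimate is the class's.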